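Two new bonds have to be made in `COC(=O)C[C:9]#[N+:1][S-:4].c1coc([C:3]#[CH:6])n1>>COC(=O)C[c:9]1[n:1][s:4][c:3](-c2ncco2)[cH:6]1`: C9-C6 and S4-C3, and the drawing breaks none outright. The step drawn here, read from left to right, is a 1,3-dipolar cycloaddition of a nitrile sulfide to an alkyne.

The nitrile sulfide is `COC(=O)C[C:9]#[N+:1][S-:4]`, and reading along its chain you meet a methyl ester, then a methylene group, then C9, which is triply bonded to N1; N1 in turn carries S4 at the end of the chain. As drawn, N1 bears a formal plus charge and S4 a formal minus charge. The alkyne is `[CH:6]#[C:3]c1ncco1`, a terminal alkyne attached to an oxazole ring. C6 is the terminal alkyne carbon and carries the one hydrogen. C3 is the inner alkyne carbon, and it is attached to the oxazole at the ring carbon lying between the ring oxygen and the ring nitrogen.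

The triple bond C9-N1 ends up as a ring bond in the product, and the triple bond C6-C3 does as well. That product, `COC(=O)C[c:9]1[cH:6][c:3](-c2ncco2)[s:4][n:1]1`, is a neutral isothiazole, whose five-membered ring runs C9, N1, S4, C3, C6 and back to C9. The methylene and ester side chain stands on C9, the oxazole stands on C3, and the formal charges on N1 and S4 are gone.

One level serves throughout, B3LYP-D3(BJ)/def2-SVP, and the energies are electronic; a barrier is counted from the separated molecules; the geometries are those optimised in the gas phase, and a solvent model enters by single-point energies on them. From the gas phase to a conductor-like polarizable continuum model of toluene this step's barrier goes from 2.9 kcal/mol to 5.2 kcal/mol: a change of +2.3 kcal/mol. With 413 steps of this class counted, the same change of medium shifts the barrier by +1.3 kcal/mol in the median, and by +1.0 kcal/mol to +2.0 kcal/mol in eight of ten; this step belongs to those counted and lies above that span. As for a further step of this class, add 1.3 kcal/mol to its barrier in the gas phase to estimate the one in the conductor-like model of toluene; the margin that goes with the estimate is 0.7 kcal/mol (so far does the span reach from its median); the margin is as wide as the shift scatters in the class and says nothing of a model's accuracy; with 0.7 kcal/mol of margin on 1.3 kcal/mol, eight cases of ten share the sign of the shift, while its size runs from +1.0 kcal/mol to +2.0 kcal/mol. On the present step 2.9 kcal/mol plus 1.3 kcal/mol comes out at 4.2 kcal/mol, while the conductor-like model of toluene gives 5.2 kcal/mol, and that leaves 1.0 kcal/mol, outside the margin; with nothing added the gap would be 2.3 kcal/mol.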